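Bonds to make in `C=CC[N+:7](=[CH2:3])[O-:6].CC(C)[C:8]#[CH:4]>>C=CC[N:7]1[CH2:3][CH:4]=[C:8](C(C)C)[O:6]1` are C3-C4 and O6-C8. As drawn, from left to right, this step is a 1,3-dipolar cycloaddition of a nitrone to an alkyne. Nothing breaks outright as drawn. C3-N7 drops to a single bond, coming from the drawn double bond of the nitrone, and C4-C8 goes from triple to double. N7-O6 is drawn as a single bond on both sides of the arrow.

Now the partners, one at a time. The nitrone is `C=CC[N+:7](=[CH2:3])[O-:6]`. N7 carries the formal plus charge and has three neighbours: C3, a methylene end with two hydrogens, joined by the double bond; O6, which carries the formal minus charge; and an allyl group, attached through its own methylene carbon. The carbon-carbon double bond of that allyl group has no label and stands unchanged on the product side. The alkyne is `[CH:4]#[C:8]C(C)C`, a terminal one. C4 is the end carbon and bears one hydrogen. C8 is the inner carbon and bears the isopropyl group.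

Pairing the ends: the methylene carbon C3 joins the hydrogen-bearing C4, and O6 joins the isopropyl-bearing C8. The nitrone supplies three atoms in a row, C3, N7 and O6; the alkyne supplies two, C4 and C8.

New in `C=CC[N:7]1[CH2:3][CH:4]=[C:8](C(C)C)[O:6]1` is a five-membered ring of N7, C3, C4, C8 and O6, closed by C3-C4 and O6-C8, with both formal charges gone. N7 still bears the allyl group, and C8 now bears O6 and the isopropyl group.

Barriers from the separated molecules, in electronic energy, in the gas phase, on geometries optimised at B3LYP-D3(BJ)/def2-SVP. This step's barrier is 6.5 kcal/mol at B3LYP-D3(BJ)/def2-SVP and 11.2 kcal/mol at B3LYP-D3(BJ)/def2-TZVP: it moves by +4.7 kcal/mol. That move has a median of +4.6 kcal/mol in its class (194 steps computed alike) and runs from +3.8 kcal/mol to +5.4 kcal/mol in eight of ten: this step lies inside that span. In eight of ten or more of these steps the class's median, added to the barrier at B3LYP-D3(BJ)/def2-SVP, gave the barrier at B3LYP-D3(BJ)/def2-TZVP to within 0.8 kcal/mol: on a next step of the class computed alike allow for that much. For this step the sum is 11.1 kcal/mol and the barrier at B3LYP-D3(BJ)/def2-TZVP 11.2 kcal/mol: 0.1 kcal/mol apart, within the allowance; without the median added the miss is 4.7 kcal/mol; this step is one of the 194 steps counted.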